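The propyl member is drawn as `CCC[N+:3]([B-:8](Cl)(Cl)[CH2:5][CH:4]=[CH2:6])=[CH2:1]>>CCC[N:3]([B:8](Cl)Cl)[CH2:1][CH2:6][CH:4]=[CH2:5]`, and the tert-butyl member as `CC(C)(C)[N+:3]([B-:8](Cl)(Cl)[CH2:5][CH:4]=[CH2:6])=[CH2:1]>>CC(C)(C)[N:3]([B:8](Cl)Cl)[CH2:1][CH2:6][CH:4]=[CH2:5]`. Taken from left to right as drawn, each of the two reactions is a transfer of the allyl group from boron to the imine carbon within the adduct of an allylborane with an imine, over a ring of six, giving an aminoborane.

The labelled atoms and the changes in their bonds are the same in the propyl member and the tert-butyl member. The left-hand side of each reaction is a single molecule with a formal positive charge on N3 and a formal negative charge on B8, and these two atoms are bonded to each other. N3 also bears C1 as a methylene end, joined by a double bond. B8 also bears two chlorine atoms and the allyl group, attached through C5, with C6 as its methylene end. The right-hand side of each reaction is a single molecule with neither formal charge, and its carbon chain leads from N3 through C1, C6 and C4 to a methylene end at C5. C6-C1 is a new bond on the right-hand side. C5-B8 is lost. C4-C5 rises to a double bond. C6-C4 drops to a single bond, and N3-C1 drops to a single bond. The one group changed is the substituent on N3: a propyl group in the propyl member, a tert-butyl group in the tert-butyl member. On each side it sits directly on N3, an atom whose bond to C1 changes, and next to both C1 and B8.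

Reactants and products keep their gas-phase structures, and the solvent model is applied to these in a single-point calculation; reaction energies are ranked with their signs, the more negative being the lower, and not ranked at 1.0 kcal/mol or less apart; either member's reaction energy is a difference between the reactant and the product, each at its lowest located minimum: right-hand side less left-hand side; neither the kind of energy nor the level changes: each number is an electronic reaction energy at B3LYP-D3(BJ)/def2-SVP. The propyl member's reaction energy in the gas phase amounts to -21.9 kcal/mol, the tert-butyl member's to -19.5 kcal/mol, so that the propyl member lies 2.4 kcal/mol lower. For the reaction energy in a conductor-like polarizable continuum model of toluene the calculation returns -18.5 kcal/mol for the propyl member and -16.5 kcal/mol for the tert-butyl member, so that the propyl member lies 2.0 kcal/mol lower. On paper, the tert-butyl member's reaction forwards and the propyl member's backwards add up to an exchange, whose energy is the tert-butyl member's reaction energy less the propyl member's. The step from the gas phase to the conductor-like model of toluene changes the reaction energy of the propyl member by +3.4 kcal/mol and that of the tert-butyl member by +3.0 kcal/mol; the difference was +2.4 kcal/mol and becomes +2.0 kcal/mol: a change of 0.4 kcal/mol. Within the class (182 counted pairs from 134 reactions), a pair's difference changes by a median of 0.3 kcal/mol, against 3.0 kcal/mol for a reaction energy alone, both as sizes; in eight pairs out of ten the change is 0.6 kcal/mol or less; ranking is possible in the gas phase for 102 pairs: in the conductor-like model of toluene the ranking comes out the same in 95, opposite in none, too close to call in 7; this pair was itself counted for the class. Looking ahead to the next pair of this class, the difference in the gas phase serves as the estimate in the conductor-like model of toluene, to within 0.6 kcal/mol eight times out of ten; in 95 of the 102 ranked pairs the lower member stays the same; one reaction energy alone shifts by 3.0 kcal/mol in the median, at least double the 0.3 kcal/mol of a difference; agreement between the two settings is counted; the accuracy of the continuum model is a separate matter. This pair: a change of 0.4 kcal/mol in the difference, within the 0.6 kcal/mol that covers eight pairs in ten; the propyl member stays the lower member, in the gas phase and in the conductor-like model of toluene.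

How often such an estimate holds was counted on some computed cases of the class; for further cases it may hold less often.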